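The opening thought on seeing the structures goes to what is drawn: `C[N+:6](=[CH2:9])[N-:4]C(=O)C(F)(F)F.CO[CH:1]=[CH2:8]>>CO[C@@H:1]1[CH2:9][N:6](C)[N:4](C(=O)C(F)(F)F)[CH2:8]1`. The step drawn here, read from left to right, is a 1,3-dipolar cycloaddition of an azomethine imine to an alkene. In this step partner A is `[CH2:9]=[N+:6](C)[N-:4]C(=O)C(F)(F)F`, which bears N4, N6 and C9, and partner B is `[CH2:8]=[CH:1]OC`, which bears C1 and C8. In partner A, C9 is doubly bonded to N6, N6 carries a methyl group, and N4 carries the trifluoroacetyl group; in partner B, C1 carries the methoxy group and C8 is the methylene end. Two bonds form, C9-C1 and N4-C8. C9-N6 and C1-C8 each drop to a single bond. The product holds a five-membered ring.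

The forecaster reasoned that this pairing was the mismatched sense, since the best donor carbon of the alkene would not bond to the best acceptor carbon of the dipole. It concluded that neither bond would get a large head start, and that the two forming bonds would stand at comparable distance. The forecaster expected C9-C1 to be slightly the shorter, since C9 should be the most reactive single atom present and the methoxy oxygen could partly stabilise charge at C1. The trifluoroacetyl group should blunt N4, so N4-C8 should lag a little. The forecaster judged that the mismatch and the deactivation at nitrogen would keep the barrier above the loosely bound complex from being small. Both bonds should stand midway between contact and bonded distance, and the transition state should be central along the path.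

What stands at the saddle point? The calculation locates it with a single imaginary frequency of 406i cm-1, and the path runs in one stage. The optimised structure has C9-C1 measuring 2.14 Å at the transition state, and the forecast of 2.20 Å for C9-C1 proved 0.06 Å too long, which counts as a hit. On the nitrogen side the geometry shows N4-C8 measuring 2.20 Å. The forecast of 2.35 Å for N4-C8 proved 0.15 Å too long, which counts as a hit. The finished ring has C9-C1 measuring 1.53 Å at the product end of the path and N4-C8 measuring 1.46 Å. In the motion that carries the system across the saddle point, of the stretching of the two forming bonds in the imaginary mode, C9-C1 makes up 69%.

How far has the bonding changed at this point? Here by bond order is meant the Wiberg bond order in the IAO basis, by charge the IAO charge, at B3LYP-D3(BJ)/def2-SVP. The two new contacts carry a bond order of 0.41 for C9-C1 at the transition state and a bond order of 0.32 for N4-C8. The bonds drawn double in the partners show a bond order of 1.34 for C9-N6 and a bond order of 1.45 for C1-C8. In terms of progress, C9-C1 has made 42% of its change in bond order, and N4-C8 has made 32% of its change in bond order. The two forming bonds have made 37% of their change in bond order on average, with a synchronicity of 0.87 at the transition state. The blind forecast that the transition state would be central does not hold: this is an early transition state.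

Charge also moves between the partners: partner B has given up 0.09 e of charge at the transition state, and partner A has taken up 0.09 e of charge at the transition state. Turning to the frontier orbitals, the gap from the HOMO of partner B to the LUMO of partner A at B3LYP-D3(BJ)/def2-SVP, 4.0 eV, is smaller than the gap from the HOMO of partner A to the LUMO of partner B at B3LYP-D3(BJ)/def2-SVP, 7.6 eV.

For the energies, the level is ωB97X-D/def2-TZVP//B3LYP-D3(BJ)/def2-SVP in the gas phase, the energies are given in electronic energy and a barrier is counted from the complex of the two partners, unless something else is named. Deforming the partners to their saddle-point shapes has its price: the electronic distortion energy of partner B at B3LYP-D3(BJ)/def2-SVP in the gas phase, 9.3 kcal/mol, is smaller than that of partner A, 19.6 kcal/mol. Against this stands an electronic interaction energy of -18.0 kcal/mol between the two distorted partners at the transition state at B3LYP-D3(BJ)/def2-SVP in the gas phase. The whole step comes to a -34.5 kcal/mol reaction energy in electronic energy between the minima at the two ends of the path at ωB97X-D/def2-TZVP//B3LYP-D3(BJ)/def2-SVP in the gas phase. What remains is the height of the climb. One count is a 10.8 kcal/mol barrier in electronic energy above the separated molecules at B3LYP-D3(BJ)/def2-SVP in the gas phase. The second count is a 20.5 kcal/mol barrier in electronic energy above the complex of the two partners at ωB97X-D/def2-TZVP//B3LYP-D3(BJ)/def2-SVP in the gas phase. The blind forecast of 16.0 kcal/mol for the barrier in electronic energy above the complex of the two partners at ωB97X-D/def2-TZVP//B3LYP-D3(BJ)/def2-SVP in the gas phase proved 4.5 kcal/mol too low.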